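Two bonds have to be made in `c1ccc(-[c:6]2[cH:2][cH:1]o[cH:8]2)cc1.c1coc([CH:7]=[O:3])n1>>c1ccc([C:6]2=[CH:2][C@@H:1]3O[C@H:8]2[C@H:7](c2ncco2)[O:3]3)cc1`: C8-C7 and C1-O3. In the furan ring of the reactant, C1 and C8 are the two carbons joined to the ring oxygen, and the phenyl group stands on C6. C7 is the aldehyde carbon, which carries the oxazole ring, and O3 is its oxygen. As drawn, from left to right, this step is a hetero-Diels-Alder reaction of a diene with a heterodienophile. In the drawn product C7-O3 drops to a single bond, as do C2-C1 and C8-C6, while C6-C2 rises to a double bond. The furan oxygen ends up as a bridge between C1 and C8. At the saddle point the reacting atoms form a ring of six atoms, and the transition state is endo.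

The saddle point and the minima on both sides were optimised at B3LYP-D3(BJ)/def2-SVP in gas phase; every other level here is a single point on those geometries. Here the level is B3LYP-D3(BJ)/def2-SVP in the gas phase, energies are told in electronic energy and a barrier is measured from the separated molecules, save where something else is named. How high is the barrier at that level, how far does the number differ at the others, and which sign does the reaction energy carry at each?

Two of the other levels keep the basis set of the geometry's own level. For these, going from B3LYP-D3(BJ)/def2-SVP to B3LYP/def2-SVP//B3LYP-D3(BJ)/def2-SVP, in electronic energy in the gas phase, raises the barrier, counted from the separated molecules, by 10.8 kcal/mol, and going from B3LYP-D3(BJ)/def2-SVP to PBE0-D3(BJ)/def2-SVP//B3LYP-D3(BJ)/def2-SVP, in electronic energy in the gas phase, lowers the barrier, counted from the separated molecules, by 4.0 kcal/mol. The remaining two share another basis set. For this pair, going from B3LYP-D3(BJ)/def2-SVP to B3LYP-D3(BJ)/6-31G(d)//B3LYP-D3(BJ)/def2-SVP, in electronic energy in the gas phase, lowers the barrier, counted from the separated molecules, by 1.4 kcal/mol, and going from B3LYP-D3(BJ)/def2-SVP to M06-2X/6-31G(d)//B3LYP-D3(BJ)/def2-SVP, in electronic energy in the gas phase, lowers the barrier, counted from the separated molecules, by 1.3 kcal/mol.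

The barriers themselves come next. The geometry's own level assigns the step a 17.0 kcal/mol barrier above the separated molecules, in electronic energy at B3LYP-D3(BJ)/def2-SVP in the gas phase. For the two levels on the shared basis set, the calculation gives a 27.8 kcal/mol barrier above the separated molecules, in electronic energy at B3LYP/def2-SVP//B3LYP-D3(BJ)/def2-SVP in the gas phase and a 13.0 kcal/mol barrier above the separated molecules, in electronic energy at PBE0-D3(BJ)/def2-SVP//B3LYP-D3(BJ)/def2-SVP in the gas phase. The two levels on the other basis set yield a 15.6 kcal/mol barrier above the separated molecules, in electronic energy at B3LYP-D3(BJ)/6-31G(d)//B3LYP-D3(BJ)/def2-SVP in the gas phase and a 15.7 kcal/mol barrier above the separated molecules, in electronic energy at M06-2X/6-31G(d)//B3LYP-D3(BJ)/def2-SVP in the gas phase.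

Now the reaction energies, in the same sequence of levels. The geometry's own level assigns the step a reaction energy that comes to 2.5 kcal/mol between the separate, relaxed molecules of the two sides, in electronic energy at B3LYP-D3(BJ)/def2-SVP in the gas phase. The two single points on the shared basis set give a reaction energy that comes to 12.3 kcal/mol between the separate, relaxed molecules of the two sides, in electronic energy at B3LYP/def2-SVP//B3LYP-D3(BJ)/def2-SVP in the gas phase and a reaction energy that comes to -5.4 kcal/mol between the separate, relaxed molecules of the two sides, in electronic energy at PBE0-D3(BJ)/def2-SVP//B3LYP-D3(BJ)/def2-SVP in the gas phase. The last pair of levels yields a reaction energy that comes to 0.4 kcal/mol between the separate, relaxed molecules of the two sides, in electronic energy at B3LYP-D3(BJ)/6-31G(d)//B3LYP-D3(BJ)/def2-SVP in the gas phase and a reaction energy that comes to -5.2 kcal/mol between the separate, relaxed molecules of the two sides, in electronic energy at M06-2X/6-31G(d)//B3LYP-D3(BJ)/def2-SVP in the gas phase.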